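A cyclopropyl ring sits on the carbonyl carbon of the ketone, a vinyl group stands on that same carbon, and the alkene partner carries its double bond inside a four-membered ring: `C1CC1[C:8]([CH:6]=[CH2:4])=[O:9].C1C[CH:1]=[CH:3]1>>C1CC1[C:8]1=[CH:6][CH2:4][C@H:3]2CC[C@H:1]2[O:9]1`. As drawn, from left to right, this step is a hetero-Diels-Alder reaction of a heterodiene with an alkene.

One molecule, `[CH2:4]=[CH:6][C:8](=[O:9])C1CC1`, is cyclopropyl vinyl ketone. Its carbonyl carbon C8 bears O9, the cyclopropyl ring and the vinyl carbon C6, and C6 bears one hydrogen and a double bond to the methylene end C4. The chain O9, C8, C6, C4 is the four-atom part of the reaction. The other molecule, `[CH:1]1=[CH:3]CC1`, is cyclobutene. C1 and C3 are its two alkene carbons. Each bears one hydrogen and one ring methylene group, and those two methylene groups are bonded to each other. Neither alkene carbon carries a substituent.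

Two bonds form: C4-C3 forms between the methylene end and one alkene carbon, and O9-C1 forms between the carbonyl oxygen and the other. C3-C1 drops to a single bond, C8-O9 drops to a single bond and C4-C6 drops to a single bond, while C6-C8 rises to a double bond. At the saddle point the reacting atoms form a ring of six atoms, and the shape is exo.

The product `[CH:6]1=[C:8](C2CC2)[O:9][C@@H:1]2CC[C@@H:3]2[CH2:4]1` has a new oxygen-containing ring of six atoms, fused at C1 and C3 to the four-membered ring. C8 now bears O9, the cyclopropyl ring and a double bond to C6, and C4 is a ring methylene group.

Geometries from B3LYP-D3(BJ)/def2-SVP; on them electronic energies in the gas phase, barriers from the separated molecules. +0.2 kcal/mol: by so much this step's barrier moves from M06-2X/def2-TZVP, 21.3 kcal/mol, to ωB97M-V/def2-TZVP, 21.5 kcal/mol. In its class, 153 steps computed alike, the same change comes to +0.4 kcal/mol in the median and to between 0.0 kcal/mol and +0.8 kcal/mol in eight of ten: this step lies inside that span. Between M06-2X/def2-TZVP and ωB97M-V/def2-TZVP the class's median move is small, +0.4 kcal/mol: on a next step of this class computed alike it is the allowance that counts: 0.4 kcal/mol around the barrier at M06-2X/def2-TZVP with the median added, as in eight of ten or more of these steps. This step's own sum, 21.7 kcal/mol, misses its barrier at ωB97M-V/def2-TZVP by 0.2 kcal/mol: within the allowance.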